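Look at the reactant with me, `N[C:5](=[O:6])[C@H:2](O)[NH2:9]`. What sits on the reacting atoms? C5 is a carbonyl carbon: it is double-bonded to O6 and it carries an amino group that stays where it is throughout. Its neighbour C2 is a stereocentre bearing a hydroxyl group, a hydrogen and the amino nitrogen N9. Now look at the product, `N[C:5]1([NH2:9])[O:6][C@@H:2]1O`. Here C5, O6 and C2 make a three-membered ring, and C5 holds both amino groups, while C2 keeps its hydroxyl group.

Which bonds have to change for that? Read them off. C5-N9 forms, C2-O6 forms, and C2-N9 breaks. The C5-O6 bond drops to a single bond. You can see that the amino group moves from one carbon to the adjacent one, while the carbonyl oxygen reaches across to the carbon that the nitrogen has left. And the shape at the saddle point? There the reacting atoms C5, O6, C2 and N9 form a ring of four atoms.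

Now for the energies, and a convention has to come ahead of them: the level is B3LYP-D3(BJ)/def2-SVP in the gas phase and the energies are given in electronic energy, unless something else is named; a barrier is counted from the minimum at the reactant end of the path. The saddle point and the minima on both sides were optimised at that level, and every other level is a single point on those structures.

How high is the climb from `NC(=O)[C@@H](N)O` to the saddle point, and where does the product end of the path lie? At the geometry's own level the calculation finds a barrier of 79.1 kcal/mol in electronic energy above the minimum at the reactant end of the path at B3LYP-D3(BJ)/def2-SVP in the gas phase. For the step as a whole it comes out with a 36.1 kcal/mol reaction energy in electronic energy between the minima at the two ends of the path at B3LYP-D3(BJ)/def2-SVP in the gas phase.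

What does the number look like at the other levels? Take them in turn, starting with the one nearest in name. The single point there yields a barrier of 79.1 kcal/mol in electronic energy above the minimum at the reactant end of the path at B3LYP/def2-SVP//B3LYP-D3(BJ)/def2-SVP in the gas phase, along with a 35.6 kcal/mol reaction energy in electronic energy between the minima at the two ends of the path at B3LYP/def2-SVP//B3LYP-D3(BJ)/def2-SVP in the gas phase. As for the shift, going from B3LYP-D3(BJ)/def2-SVP to B3LYP/def2-SVP//B3LYP-D3(BJ)/def2-SVP, in electronic energy in the gas phase, moves the barrier, counted from the minimum at the reactant end of the path, by 0.0 kcal/mol, which counts as about the same.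

Next in line you meet a barrier of 79.9 kcal/mol in electronic energy above the minimum at the reactant end of the path at M06-2X/def2-TZVP//B3LYP-D3(BJ)/def2-SVP in the gas phase. The two ends of the path are separated by a 32.0 kcal/mol reaction energy in electronic energy between the minima at the two ends of the path at M06-2X/def2-TZVP//B3LYP-D3(BJ)/def2-SVP in the gas phase. Against the starting level, going from B3LYP-D3(BJ)/def2-SVP to M06-2X/def2-TZVP//B3LYP-D3(BJ)/def2-SVP, in electronic energy in the gas phase, moves the barrier, counted from the minimum at the reactant end of the path, by 0.8 kcal/mol, which counts as about the same.

One level remains, and it returns a barrier of 77.8 kcal/mol in electronic energy above the minimum at the reactant end of the path at ωB97M-V/def2-TZVP//B3LYP-D3(BJ)/def2-SVP in the gas phase. Beside it stands a 33.0 kcal/mol reaction energy in electronic energy between the minima at the two ends of the path at ωB97M-V/def2-TZVP//B3LYP-D3(BJ)/def2-SVP in the gas phase. And the shift this time? Going from B3LYP-D3(BJ)/def2-SVP to ωB97M-V/def2-TZVP//B3LYP-D3(BJ)/def2-SVP, in electronic energy in the gas phase, lowers the barrier, counted from the minimum at the reactant end of the path, by 1.2 kcal/mol.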